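The bonds to be made and broken in `Cl[C:7]([CH:1]=[CH2:4])=[CH2:2].CN(C)C(=O)C[CH:8]=[O:9]>>CN(C)C(=O)C[C@@H:8]1[CH2:2][C:7](Cl)=[CH:1][CH2:4][O:9]1` can be named from its labels alone. C2-C8 and C4-O9 form, two new bonds that join the end carbons of the four-carbon chain C2, C7, C1, C4 to the carbon and the oxygen of the aldehyde group. No bond is lost altogether. C2-C7, C1-C4 and C8-O9 each drop to a single bond, and C7-C1 rises to a double bond. As drawn, from left to right, this step is a hetero-Diels-Alder reaction of a diene with a heterodienophile. Chlorine stays on C7, now a ring atom at one end of the new double bond, and the dimethylamide group stays attached through its methylene to C8. The product ring runs through C8, C2, C7, C1, C4 and O9.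

In the calculation, the reacting atoms at the saddle point form a ring of six atoms, and the shape is endo. That saddle point and the minima on both sides were optimised at B3LYP-D3(BJ)/def2-SVP, and every other level enters as a single point on those structures. This discussion concerns one saddle point and names no level as the right one. Three questions remain open. How far does the barrier shift with each change of level, and in which direction? How high is it at each level? What reaction energy does each level assign to the step?

For what comes next, unless the sentence names something else, read every energy as electronic energy at B3LYP-D3(BJ)/def2-SVP in the gas phase and every barrier as measured from the separated molecules.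

The first change keeps the functional of the geometry's level and alters the basis set. Set against B3LYP-D3(BJ)/def2-SVP, B3LYP-D3(BJ)/def2-TZVP//B3LYP-D3(BJ)/def2-SVP raises the barrier, counted from the separated molecules, by 4.9 kcal/mol; both barriers are in electronic energy in the gas phase. The second change keeps the basis set of the geometry's level and alters the functional. Set against B3LYP-D3(BJ)/def2-SVP, PBE0-D3(BJ)/def2-SVP//B3LYP-D3(BJ)/def2-SVP lowers the barrier, counted from the separated molecules, by 2.1 kcal/mol; both barriers are in electronic energy in the gas phase. As for the barriers themselves, level after level on the same structures (the saddle point and the minima on both sides, from B3LYP-D3(BJ)/def2-SVP), the barrier in electronic energy above the separated molecules in the gas phase reads 15.6 kcal/mol at B3LYP-D3(BJ)/def2-SVP, 20.5 kcal/mol at B3LYP-D3(BJ)/def2-TZVP and 13.5 kcal/mol at PBE0-D3(BJ)/def2-SVP.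

Now the reaction energies, in the same order of levels. The step carries a -29.0 kcal/mol reaction energy at B3LYP-D3(BJ)/def2-SVP in the gas phase, in electronic energy, between the separate, relaxed molecules of the two sides. Next comes a -22.4 kcal/mol reaction energy at B3LYP-D3(BJ)/def2-TZVP//B3LYP-D3(BJ)/def2-SVP in the gas phase, in electronic energy, between the separate, relaxed molecules of the two sides. The third entry is a -37.9 kcal/mol reaction energy at PBE0-D3(BJ)/def2-SVP//B3LYP-D3(BJ)/def2-SVP in the gas phase, in electronic energy, between the separate, relaxed molecules of the two sides. Outside that comparison, ωB97M-V/def2-TZVP, which benchmarks usually find more accurate, gives this step a barrier of 21.4 kcal/mol and a reaction energy of -30.0 kcal/mol on the same geometries.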